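The question is how high the barrier of the step `C/[N:2]=[CH:9]/[N-:8][N+:7]#[C:3]c1cc(F)cc(F)c1>>C[n:2]1[cH:9][n:8][n:7][c:3]1-c1cc(F)cc(F)c1` is, and how far that number differs from one level of theory to another.

One bond has to be made, C3-N2, and none has to be broken outright: the open chain stays intact and its two ends join. In the reactant, N2 carries the methyl group and is double-bonded to C9. C9 bears one hydrogen and is joined to N8, which has the formal negative charge. N8 is joined to N7, which has the formal positive charge and a triple bond to C3, and C3 bears the difluorophenyl ring. The product carries a five-membered ring of three nitrogen and two carbon atoms, with no formal charges left. Along the chain, in one drawing of the product, N8-C9 rises to a double bond, C9-N2 drops to a single bond, and the triple bond C3-N7 drops to a double bond. The step drawn here, read from left to right, is a ring closure of an N-imidoyl nitrile imine to a 4H-1,2,4-triazole.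

The saddle point and the minima on both sides were optimised at B3LYP-D3(BJ)/def2-SVP, and B3LYP/6-31G(d) and ωB97M-V/def2-TZVP are single points on those geometries. Here the level is B3LYP-D3(BJ)/def2-SVP in the gas phase, energies are told in electronic energy and a barrier is measured from the reactant at its lowest located minimum, save where something else is named. What does the change to B3LYP/6-31G(d) do to the barrier? What does the change to ωB97M-V/def2-TZVP do to it? And what do the barriers and the reaction energies come to at each level?

Take the two single points in turn. In electronic energy in the gas phase, the change from B3LYP-D3(BJ)/def2-SVP to B3LYP/6-31G(d)//B3LYP-D3(BJ)/def2-SVP moves the barrier, counted from the reactant at its lowest located minimum, by 0.4 kcal/mol: the two values count as about the same. For the other single point, in electronic energy in the gas phase, the change from B3LYP-D3(BJ)/def2-SVP to ωB97M-V/def2-TZVP//B3LYP-D3(BJ)/def2-SVP lowers the barrier, counted from the reactant at its lowest located minimum, by 1.3 kcal/mol.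

With the shifts in hand, the barriers themselves come next, in the same order of levels, opening with the level of the geometries. With the saddle point and the minima on both sides kept as optimised at B3LYP-D3(BJ)/def2-SVP, the barrier in electronic energy above the reactant at its lowest located minimum in the gas phase comes to 5.9 kcal/mol at B3LYP-D3(BJ)/def2-SVP, 6.3 kcal/mol at B3LYP/6-31G(d) and 4.6 kcal/mol at ωB97M-V/def2-TZVP.

Now the reaction energies, level by level. The ring closure has a reaction energy of -53.0 kcal/mol in electronic energy between the reactant and the product, each at its lowest located minimum at B3LYP-D3(BJ)/def2-SVP in the gas phase. Next stands a reaction energy of -51.5 kcal/mol in electronic energy between the reactant and the product, each at its lowest located minimum at B3LYP/6-31G(d)//B3LYP-D3(BJ)/def2-SVP in the gas phase. The last entry is a reaction energy of -61.7 kcal/mol in electronic energy between the reactant and the product, each at its lowest located minimum at ωB97M-V/def2-TZVP//B3LYP-D3(BJ)/def2-SVP in the gas phase.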